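The structures come first: `C[CH:9]=[N+:6]=[N-:7].C/[CH:1]=[N:3]/c1ccc([N+](=O)[O-])cc1>>C[C@@H:9]1[N:6]=[N:7][N:3](c2ccc([N+](=O)[O-])cc2)[C@@H:1]1C`. C9 is the carbon end of the diazo unit. It carries a methyl group and one hydrogen, and it is bonded to N6, which bears a formal positive charge, while the terminal N7 bears a formal negative one. C1 is the imine carbon, also with a methyl group and one hydrogen. Its double-bond partner N3 carries an aromatic ring with a nitro group para to that nitrogen. What has to change? Two bonds form, C9-C1 and N7-N3, and C9, N6, N7, N3 and C1 become a ring of five atoms. C9-N6 drops to a single bond. C1-N3 drops to a single bond as well.

The step drawn here, read from left to right, is a 1,3-dipolar cycloaddition of a diazo compound to an imine.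

A sceptic has three things to ask of any quoted barrier. How high is it? From which starting point is it counted? How much of the number belongs to the method of calculation?

Before any number, its terms must be known: the level is ωB97M-V/def2-TZVP//B3LYP-D3(BJ)/def2-SVP in the gas phase, the energies are given in electronic energy and a barrier is counted from the separated molecules, unless something else is named. On those terms the saddle point has a 14.1 kcal/mol barrier above the separated molecules, in electronic energy at ωB97M-V/def2-TZVP//B3LYP-D3(BJ)/def2-SVP in the gas phase. Must the two molecules start apart, though? The reactant end of the path is a complex of the two partners, a minimum of its own. The same saddle point carries a 19.8 kcal/mol barrier above the complex of the two partners, in electronic energy at ωB97M-V/def2-TZVP//B3LYP-D3(BJ)/def2-SVP in the gas phase.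

How far apart do the two zeros lie on the level that produced the geometries? Counted from the complex of the two partners the barrier in electronic energy at B3LYP-D3(BJ)/def2-SVP in the gas phase is 8.1 kcal/mol higher than counted from the separated molecules. The depth of the complex is no sharp number here: in a double-zeta basis close partners borrow each other's basis functions, and that lowers both the complex and the transition state by a few kcal/mol against the separated molecules.

That leaves the method. Hold the structures still, change only the way the energy is calculated, and ask what each choice gives. On the geometries optimised at B3LYP-D3(BJ)/def2-SVP, the saddle point's and those of the minima on both sides, the barrier in electronic energy above the separated molecules in the gas phase comes to 10.3 kcal/mol at B3LYP-D3(BJ)/def2-SVP, 12.4 kcal/mol at M06-2X/6-311+G(d,p), 9.1 kcal/mol at PBE0-D3(BJ)/def2-SVP, 15.5 kcal/mol at ωB97X-D/def2-TZVP and 14.1 kcal/mol at ωB97M-V/def2-TZVP. What does each change do, set against the starting level? In electronic energy in the gas phase, the change from B3LYP-D3(BJ)/def2-SVP to M06-2X/6-311+G(d,p)//B3LYP-D3(BJ)/def2-SVP raises the barrier, counted from the separated molecules, by 2.1 kcal/mol. The next check runs the same way, and in electronic energy in the gas phase, the change from B3LYP-D3(BJ)/def2-SVP to PBE0-D3(BJ)/def2-SVP//B3LYP-D3(BJ)/def2-SVP lowers the barrier, counted from the separated molecules, by 1.2 kcal/mol. One check remains, and in electronic energy in the gas phase, the change from B3LYP-D3(BJ)/def2-SVP to ωB97X-D/def2-TZVP//B3LYP-D3(BJ)/def2-SVP raises the barrier, counted from the separated molecules, by 5.2 kcal/mol.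

Where does the step lead, once the ring is closed? The step ends with a -20.7 kcal/mol reaction energy between the minima at the two ends of the path, in electronic energy at B3LYP-D3(BJ)/def2-SVP in the gas phase. The same path shows a -24.9 kcal/mol reaction energy between the minima at the two ends of the path, in electronic energy at ωB97M-V/def2-TZVP//B3LYP-D3(BJ)/def2-SVP in the gas phase.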